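A: Look at the reactant, `C[C:4]1(C)[CH2:2][N:8](c2cccc([N+](=O)[O-])c2)[C:6]1=O`. It holds a four-membered ring with a carbonyl group in it.

B: What sits on the ring atoms?

A: C4 is a quaternary carbon with two methyl groups. C2, next to it, is a methylene. N8 carries the phenyl ring with its nitro group in the meta position, and C6 is the carbonyl carbon, bonded to both C4 and N8.

B: And the two sides of the reaction?

A: Written with labels, it is `C[C:4]1(C)[CH2:2][N:8](c2cccc([N+](=O)[O-])c2)[C:6]1=O>>C[C:4](C)=[CH2:2].O=[N+]([O-])c1cccc([N:8]=[C:6]=O)c1`. As drawn, from left to right, this step is a [2+2] cycloreversion of a beta-lactam to an alkene and an isocyanate.

B: Which bonds does the drawing ask for?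

A: C4-C6 breaks and C2-N8 breaks. C4-C2 rises to a double bond, and N8-C6 gains double-bond character. The two methyl groups stay on C4, the aryl group stays on N8, and the carbonyl oxygen stays on C6.

B: C4 and N8 end up in different molecules, then. Each product keeps one pair of ring atoms: C4 with C2, and N8 with C6. On what terms do we follow the path?

A: Unless the sentence names something else, read every energy as electronic energy at B3LYP-D3(BJ)/def2-SVP in the gas phase and every barrier as measured from the minimum at the reactant end of the path. By bond order is meant the Wiberg bond order in the IAO basis.

B: Take the two breaking bonds, C4-C6 and C2-N8. Where do they stand partway along the path?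

A: Once 26% of the stretch of the path in which the bonds change lies behind, the electronic energy at B3LYP-D3(BJ)/def2-SVP in the gas phase has come to 40.2 kcal/mol above the minimum at the reactant end of the path; C4-C6 measures 1.56 Å (bond order 0.86), C2-N8 measures 1.96 Å (0.74).

B: Where does the transition state lie?

A: The transition state comes at 65% of the stretch of the path in which the bonds change.

B: How high does it stand?

A: The calculation arrives at a barrier that comes to 57.1 kcal/mol in electronic energy above the minimum at the reactant end of the path at B3LYP-D3(BJ)/def2-SVP in the gas phase. Beside it stands a barrier that comes to 59.7 kcal/mol in electronic energy above the minimum at the reactant end of the path at ωB97M-V/def2-TZVP//B3LYP-D3(BJ)/def2-SVP in the gas phase.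

B: Do C4-C6 and C2-N8 change together, or one after the other?

A: Along the path C4-C6 lags behind C2-N8. In numbers, C2-N8 is half changed at 48% of the stretch of the path in which the bonds change, and C4-C6 is half changed at 65% of that stretch. Along the path the bonds change in one stage.

B: How far have the two bonds gone by the transition state?

A: The two breaking bonds have made 65% of their change in bond order at the transition state, on average: by that measure (under 40% early, over 60% late) it is late; where it lies on the way, in per cent of the stretch, is another measure.

B: What is left of C2-N8 and C4-C6 at a point past the transition state?

A: Once 76% of the stretch of the path in which the bonds change lies behind, the electronic energy at B3LYP-D3(BJ)/def2-SVP in the gas phase has come to 54.8 kcal/mol above the minimum at the reactant end of the path; C4-C6 measures 2.03 Å (bond order 0.28), C2-N8 measures 2.32 Å (0.07). At 76% of that stretch the path is not yet at its end: the energy there lies 41.5 kcal/mol above the minimum at the product end of the path. The step comes with a 13.3 kcal/mol reaction energy in electronic energy between the minima at the two ends of the path at B3LYP-D3(BJ)/def2-SVP in the gas phase.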